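Look at the two molecules before you think about any energy. The diene `F[C:8]([CH:6]=[CH2:2])=[CH2:9]` carries a fluorine on C8, an inner carbon; its ends C2 and C9 are plain methylene groups, and C6 bears only a hydrogen. The partner `O=C1C=CC(=O)[CH:4]=[C:7]1Br` is a six-membered ring with two carbonyl groups. Its reacting double bond is C7-C4. C7 holds a bromine, C4 a hydrogen, and each of the two stands next to a carbonyl carbon.

What has to happen to reach `O=C1C=CC(=O)[C@H:4]2[CH2:9][C:8](F)=[CH:6][CH2:2][C@@:7]12Br`? Two bonds form: C2-C7 is a new bond, and C9-C4 is a new bond. Inside the diene, C2-C6 drops to a single bond and C8-C9 drops to a single bond, while C6-C8 rises to a double bond. In the other partner, C7-C4 drops to a single bond. So the fluorine ends up on a double bond of the new ring, and the bromine sits on a ring-fusion carbon, C7.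

What does the saddle point look like? The reacting atoms form a ring of six atoms there, and the approach is endo. That structure, and the minima on both sides of it, were optimised at B3LYP-D3(BJ)/def2-SVP; every other level you will hear about is a single point on those same structures.

Now the questions. How high is the barrier at the level of the geometry? What do the other levels give for it? And the reaction energy?

One convention before the energies: unless something else is named, an energy here is an electronic energy at B3LYP-D3(BJ)/def2-SVP in the gas phase, and a barrier is counted from the separated molecules.

Take the barriers, one level after another. At the saddle point you find that with the saddle point and the minima on both sides kept as optimised at B3LYP-D3(BJ)/def2-SVP, the barrier in electronic energy above the separated molecules in the gas phase comes to 8.8 kcal/mol at B3LYP-D3(BJ)/def2-SVP, 11.5 kcal/mol at M06-2X/6-31G(d), 6.3 kcal/mol at PBE0-D3(BJ)/def2-SVP, 15.4 kcal/mol at ωB97M-V/def2-TZVP and 12.6 kcal/mol at ωB97X-D/def2-SVP.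

Next, the reaction energies, in the same order of levels. The level of the geometry yields a reaction energy in electronic energy between the separate, relaxed molecules of the two sides at B3LYP-D3(BJ)/def2-SVP in the gas phase that comes to -44.0 kcal/mol. The next in line has a reaction energy in electronic energy between the separate, relaxed molecules of the two sides at M06-2X/6-31G(d)//B3LYP-D3(BJ)/def2-SVP in the gas phase that comes to -48.8 kcal/mol. Then comes a reaction energy in electronic energy between the separate, relaxed molecules of the two sides at PBE0-D3(BJ)/def2-SVP//B3LYP-D3(BJ)/def2-SVP in the gas phase that comes to -54.0 kcal/mol. After it you get a reaction energy in electronic energy between the separate, relaxed molecules of the two sides at ωB97M-V/def2-TZVP//B3LYP-D3(BJ)/def2-SVP in the gas phase that comes to -45.8 kcal/mol. The closing entry is a reaction energy in electronic energy between the separate, relaxed molecules of the two sides at ωB97X-D/def2-SVP//B3LYP-D3(BJ)/def2-SVP in the gas phase that comes to -51.4 kcal/mol.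

How do the barriers stand against the one you started from? Go through them again. Set against B3LYP-D3(BJ)/def2-SVP, M06-2X/6-31G(d)//B3LYP-D3(BJ)/def2-SVP raises the barrier, counted from the separated molecules, by 2.7 kcal/mol, both in electronic energy in the gas phase. Set against B3LYP-D3(BJ)/def2-SVP, PBE0-D3(BJ)/def2-SVP//B3LYP-D3(BJ)/def2-SVP lowers the barrier, counted from the separated molecules, by 2.5 kcal/mol, both in electronic energy in the gas phase. Set against B3LYP-D3(BJ)/def2-SVP, ωB97M-V/def2-TZVP//B3LYP-D3(BJ)/def2-SVP raises the barrier, counted from the separated molecules, by 6.6 kcal/mol, both in electronic energy in the gas phase. Set against B3LYP-D3(BJ)/def2-SVP, ωB97X-D/def2-SVP//B3LYP-D3(BJ)/def2-SVP raises the barrier, counted from the separated molecules, by 3.8 kcal/mol, both in electronic energy in the gas phase.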